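When these two molecules meet, which carbon of the triple bond ends up on nitrogen? Let us draw them side by side: `COC(=O)[N-:9][N+:8](C)=[CH2:4]` and `OC[C:3]#[CH:6]`. In the molecule with two nitrogens, C4 is a methylene end, doubly bonded to N8, which bears the formal positive charge and a methyl group. N9 sits on N8, bears the formal negative charge and carries the methoxycarbonyl group. In the other molecule, C3 and C6 share the triple bond. C3 carries the hydroxymethyl group, and C6 carries a hydrogen. We have two ends on each side, C4 and N9 on one molecule, C3 and C6 on the other, and each end has to find a partner. That pairing can go two ways.

Here is one way, `COC(=O)[N-:9][N+:8](C)=[CH2:4].OC[C:3]#[CH:6]>>COC(=O)[N:9]1[N:8](C)[CH2:4][C:3](CO)=[CH:6]1`. We call it the substituted carbon at carbon path: C4-C3 forms and N9-C6 forms. Out comes `COC(=O)[N:9]1[CH:6]=[C:3](CO)[CH2:4][N:8]1C`. Reading round that ring, N9 is bonded to C6, C6 is doubly bonded to C3, C3 holds the hydroxymethyl group and is bonded to C4, and C4 is bonded to N8. Here is the other way, `COC(=O)[N-:9][N+:8](C)=[CH2:4].OC[C:3]#[CH:6]>>COC(=O)[N:9]1[N:8](C)[CH2:4][CH:6]=[C:3]1CO`, the substituted carbon at nitrogen path: C4-C6 forms and N9-C3 forms. Out comes `COC(=O)[N:9]1[C:3](CO)=[CH:6][CH2:4][N:8]1C`, with the hydroxymethyl group now on the ring carbon bonded to N9. Either product is a five-membered ring. Along either path C4-N8 drops to a single bond, and the triple bond between C3 and C6 ends as a double bond.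

Three questions go on the board. How far have the new bonds come at each transition state? How high is each barrier? And where do the two transition states differ in charge?

We start with the bonds. Bond orders are Wiberg bond orders in the IAO basis and charges are IAO charges, at B3LYP-D3(BJ)/def2-SVP. Take the substituted carbon at carbon path. C4-C3 stands at 26% of its change in bond order at the transition state of the substituted carbon at carbon path, and N9-C6 stands at 24% of its change in bond order. Put as a plain statement, at the transition state of the substituted carbon at carbon path, C4-C3 and N9-C6 are about equally far along. Now we turn to the substituted carbon at nitrogen path. C4-C6 stands at 27% of its change in bond order at the transition state of the substituted carbon at nitrogen path, and N9-C3 stands at 17% of its change in bond order. Looking at the two saddle points as a pair, the transition state is early in both paths.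

Now for the height of each saddle point. Here the level is ωB97M-V/def2-TZVP//B3LYP-D3(BJ)/def2-SVP in the gas phase, energies are told in electronic energy and a barrier is measured from the separated molecules, save where something else is named. In the calculation, going from the substituted carbon at nitrogen path to the substituted carbon at carbon path raises the barrier in electronic energy above the separated molecules at ωB97M-V/def2-TZVP//B3LYP-D3(BJ)/def2-SVP in the gas phase by 3.8 kcal/mol, from 2.1 kcal/mol to 5.9 kcal/mol. The substituted carbon at nitrogen path is favoured over the substituted carbon at carbon path, of the paths computed.

Next we set the two five-membered products against each other. The reaction energy in electronic energy between the separate, relaxed molecules of the two sides at ωB97M-V/def2-TZVP//B3LYP-D3(BJ)/def2-SVP in the gas phase on the substituted carbon at carbon path, -68.9 kcal/mol, is higher than that on the substituted carbon at nitrogen path, -72.1 kcal/mol.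

Where do the two transition states differ in charge? Take C4, the methylene end, which bonds to a different partner on each path. The charge on C4 at the transition state of the substituted carbon at nitrogen path, -0.13 e, is more positive than that at the transition state of the substituted carbon at carbon path, -0.17 e. Now N9, the other end of that molecule. The charge on N9 at the transition state of the substituted carbon at carbon path, -0.30 e, is more positive than that at the transition state of the substituted carbon at nitrogen path, -0.34 e. Then come the two carbons of the triple bond, each with its own value on each path. On the substituted carbon at carbon path we read C3 with a charge of -0.12 e at the transition state of the substituted carbon at carbon path and C6 with a charge of -0.18 e. On the substituted carbon at nitrogen path we read C3 with a charge of 0.03 e at the transition state of the substituted carbon at nitrogen path and C6 with a charge of -0.28 e.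

Finally, we set a second pair of barriers beside the gap on the board: the barrier in electronic energy above the separated molecules at B3LYP-D3(BJ)/def2-SVP in the gas phase on the substituted carbon at carbon path, 0.9 kcal/mol, is higher than that on the substituted carbon at nitrogen path, -4.4 kcal/mol.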